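`CS/[CH:9]=[CH:7]/[CH:1]=[CH2:8].COCC[CH:3]=[O:6]`

A sulfur atom bearing a methyl group sits directly on C9, one end of the carbon chain C9, C7, C1, C8. The neighbouring atoms C7 and C1 carry only hydrogen, and the other end, C8, is a methylene end. In the second molecule, C3 is the aldehyde carbon, double-bonded to O6, and it carries a chain of two methylene units that ends in a methoxy group. The step as drawn is `CS/[CH:9]=[CH:7]/[CH:1]=[CH2:8].COCC[CH:3]=[O:6]>>COCC[C@@H:3]1[C@@H:9](SC)[CH:7]=[CH:1][CH2:8][O:6]1`.

As drawn, from left to right, this step is a hetero-Diels-Alder reaction of a diene with a heterodienophile.

Which bonds does the drawing change? C9-C3 forms and C8-O6 forms, so two new bonds close a six-membered ring that holds O6 in the product. C3-O6 drops to a single bond. C7-C1 rises to a double bond, and C9-C7 and C1-C8 drop to single bonds. The sulfur group stays on C9, now a ring atom beside C3, and C3 keeps its chain.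

Where do the structures come from? The saddle point and the minima on both sides were optimised at B3LYP-D3(BJ)/def2-SVP. At the saddle point the reacting atoms form a ring of six atoms, and the arrangement is exo. Every other level named here is a single point on those geometries.

How high is the barrier at the level of the geometries, and how far does the number differ from level to level? The setting, unless another is named: electronic energy, B3LYP-D3(BJ)/def2-SVP, the gas phase, with a barrier measured from the separated molecules. The calculation gives a barrier of 23.9 kcal/mol at B3LYP-D3(BJ)/def2-SVP in the gas phase, in electronic energy, above the separated molecules. For the two sides of the step it has a reaction energy of -24.8 kcal/mol at B3LYP-D3(BJ)/def2-SVP in the gas phase, in electronic energy, between the separate, relaxed molecules of the two sides.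

What happens to these numbers with the same functional and another basis set? That level is B3LYP-D3(BJ)/def2-TZVP, and it yields a barrier of 27.7 kcal/mol at B3LYP-D3(BJ)/def2-TZVP//B3LYP-D3(BJ)/def2-SVP in the gas phase, in electronic energy, above the separated molecules. Between the two sides it places a reaction energy of -16.8 kcal/mol at B3LYP-D3(BJ)/def2-TZVP//B3LYP-D3(BJ)/def2-SVP in the gas phase, in electronic energy, between the separate, relaxed molecules of the two sides. Set against B3LYP-D3(BJ)/def2-SVP, B3LYP-D3(BJ)/def2-TZVP//B3LYP-D3(BJ)/def2-SVP raises the barrier, counted from the separated molecules, by 3.8 kcal/mol; both barriers are in electronic energy in the gas phase.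

And with another functional on the original basis set? Here the level is ωB97X-D/def2-SVP, which comes to a barrier of 28.0 kcal/mol at ωB97X-D/def2-SVP//B3LYP-D3(BJ)/def2-SVP in the gas phase, in electronic energy, above the separated molecules. The two sides stand apart by a reaction energy of -30.3 kcal/mol at ωB97X-D/def2-SVP//B3LYP-D3(BJ)/def2-SVP in the gas phase, in electronic energy, between the separate, relaxed molecules of the two sides. Set against B3LYP-D3(BJ)/def2-SVP, ωB97X-D/def2-SVP//B3LYP-D3(BJ)/def2-SVP raises the barrier, counted from the separated molecules, by 4.1 kcal/mol; both barriers are in electronic energy in the gas phase.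

What remains is M06-2X/6-31G(d), whose name differs from the original level in both of its parts. For this saddle point it returns a barrier of 25.5 kcal/mol at M06-2X/6-31G(d)//B3LYP-D3(BJ)/def2-SVP in the gas phase, in electronic energy, above the separated molecules. For the two sides it returns a reaction energy of -31.9 kcal/mol at M06-2X/6-31G(d)//B3LYP-D3(BJ)/def2-SVP in the gas phase, in electronic energy, between the separate, relaxed molecules of the two sides. Set against B3LYP-D3(BJ)/def2-SVP, M06-2X/6-31G(d)//B3LYP-D3(BJ)/def2-SVP raises the barrier, counted from the separated molecules, by 1.6 kcal/mol; both barriers are in electronic energy in the gas phase. Outside that comparison, ωB97M-V/def2-TZVP, which benchmarks usually find more accurate, gives this step a barrier of 29.5 kcal/mol and a reaction energy of -25.2 kcal/mol on the same geometries.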